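`C[C@H](CO[CH3:8])[CH:6]=[O:9]`

Bonds to make, bonds to break: you find them at the labels C8, C6 and O9 in `C[C@H](CO[CH3:8])[CH:6]=[O:9]>>C[C@@H]1CO[CH2:8][C@@H:6]1[OH:9]`. Sorted by what happens to the bonds, this step stands with steps that start from one molecule, from two public data sets, recomputed at one level, in which likewise a carbon-carbon bond forms, a hydrogen-oxygen bond forms, a carbon-hydrogen bond breaks and a carbon-oxygen double bond becomes a single bond. For the class it counts which bonds change and which of them share an atom, nothing else in the molecule; no member has more than 10 non-hydrogen atoms.

What are you looking at on the left? One molecule, an aldehyde and a methyl ether in the same open chain. C6 is the aldehyde carbon, with O9 doubly bonded to it and one hydrogen on it. Its other neighbour is a carbon that bears a methyl group and a methylene group, and that methylene group is joined to the ether oxygen. C8 is the methyl carbon on the other side of that oxygen, and H8 is one of its three hydrogens. Which bonds change? C8-H8 breaks and O9-H8 forms; C8-C6 forms and C6-O9 drops to a single bond. At the saddle point the reacting atoms C8, H8, O9 and C6 form a ring of four atoms. And what do you get on the right? A saturated ring of five atoms, four carbons and one oxygen, closed by the new C8-C6 bond. C8 is now a ring methylene group between the ether oxygen and C6. C6 bears a hydrogen and the new hydroxyl group, O9 with the former H8 on it.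

B3LYP-D3(BJ)/def2-SVP, gas phase, for energies, geometries and harmonic frequencies alike; in this class one molecule passes through the saddle point, and both barriers count from the minimum at the reactant end of the path. No vibration is ever at rest; what all of them keep at absolute zero is the zero-point energy, and its change enters the barrier. This step has an electronic barrier of 77.3 kcal/mol; with zero-point energy it stands at 74.4 kcal/mol: a correction of -2.9 kcal/mol. -3.5 kcal/mol is the median correction over 96 of the class's steps, and -4.5 kcal/mol to -2.6 kcal/mol holds four in five of them; the step told here lies inside that range. The rule to carry over: electronic barrier less 3.5 kcal/mol gives the barrier with zero-point energy, within 1.0 kcal/mol for at least four in five counted steps. 77.3 kcal/mol less 3.5 kcal/mol leaves 73.8 kcal/mol; computed: 74.4 kcal/mol; the gap, 0.6 kcal/mol, lies inside the margin.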